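Before any computed number, I read the drawing: `CC(=O)O[C:2]([CH-:10][N+:7]#[C:3]C)=[C:4](C)[CH3:6]>>CC(=O)O/[C:2](=[CH:10]/[N:7]=[CH:3]/C)[C:4](C)=[CH2:6]`. C3 carries a methyl group and is triply bonded to N7, which holds the formal positive charge. N7 is joined to C10, a carbon with one hydrogen and the formal negative charge. C10 is joined to C2, and C2 carries the acetoxy group through its oxygen. C2 is double bonded to C4, and C4 holds two methyl groups. One of those methyl carbons is C6, and it holds the hydrogen that moves, H6.

As drawn, from left to right, this step is a [1,6] shift of hydrogen from a methyl group, cis to the dipole on the far carbon of the vinyl group, to the nitrile carbon of a C-vinyl nitrile ylide, giving a 2-azatriene.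

The bond work is easy to list from the two drawings. H6-C3 forms and H6-C6 breaks. Along the chain, C6-C4 gains double-bond character, C2-C10 rises to a double bond, C4-C2 drops to a single bond, and C3-N7 drops from a triple to a double bond. The drawings leave several things open, and those are what I want from the calculation. By bond order is meant the Wiberg bond order in the IAO basis, by charge the IAO charge, at B3LYP-D3(BJ)/def2-SVP.

How long are the two bonds to the moving hydrogen at the transition state? The optimised structure has lengths of 1.45 Å for H6-C3 and 1.29 Å for H6-C6 at the transition state. What are their bond orders? The same point has H6-C3 with a bond order of 0.38 and H6-C6 with a bond order of 0.55.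

How far has each of them come? H6-C3 stands at 41% of its change in bond order, and H6-C6 stands at 42% of its change in bond order. At the transition state, H6-C6 and H6-C3 are about equally far along.

What is happening along the chain at that moment? The transition state has C6-C4 with a bond order of 1.24 at the transition state, C2-C10 with a bond order of 1.29 and C4-C2 with a bond order of 1.46.

What charge does the travelling hydrogen carry? The computed structures give a charge of 0.13 e on H6 at the reactant end of the path and a charge of 0.12 e on H6 at the transition state. And the carbon that receives it? Here the calculation has a charge of -0.03 e on C3 at the reactant end of the path and a charge of 0.04 e on C3 at the transition state.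

Where does the saddle point lie between the two ends, and is there anything partway along the path? The saddle point is central, and the path has a single stage.

Next comes the question any synthetic chemist asks: how high is the climb? Here the level is PBE0-D3(BJ)/def2-TZVP//B3LYP-D3(BJ)/def2-SVP in the gas phase, energies are told in free energy (low modes after Grimme, 1 M) and a barrier is measured from the minimum at the reactant end of the path, save where something else is named. In the calculation, on the geometries optimised at B3LYP-D3(BJ)/def2-SVP, the saddle point's and those of the minima on both sides, the barrier in free energy (low modes after Grimme, 1 M) above the minimum at the reactant end of the path in the gas phase comes to 9.7 kcal/mol at B3LYP-D3(BJ)/def2-SVP, 12.4 kcal/mol at M06-2X/6-31G(d), 13.2 kcal/mol at ωB97M-V/def2-TZVP, 11.0 kcal/mol at ωB97X-D/def2-SVP and 9.2 kcal/mol at PBE0-D3(BJ)/def2-TZVP.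

Where does the step end? The path closes with a -17.8 kcal/mol reaction energy at PBE0-D3(BJ)/def2-TZVP//B3LYP-D3(BJ)/def2-SVP in the gas phase, in free energy (low modes after Grimme, 1 M), between the minima at the two ends of the path.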